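Exam question: what happens, bond by bond, when the carbene `CO[C]Cl` reacts with the hydrosilane `[SiH3]c1ccc(Br)cc1`, and how high is the barrier of the step?

The answer starts at the reactant end of the path, with the reaction as drawn: `C[O:8][C:9]Cl.Brc1ccc([SiH3:5])cc1>>C[O:8][C@@H:9](Cl)[SiH2:5]c1ccc(Br)cc1`. As drawn, from left to right, this step is an insertion of a singlet carbene into the Si-H bond of a hydrosilane. On the left, the carbene centre C9 has two neighbours, O8 of the methoxy group and a chlorine atom. The silicon atom Si5 of the hydrosilane has four neighbours: a carbon of the benzene ring, which holds a bromine atom opposite the silicon, two hydrogens that stay on it, and H5. On the right, C9 has four neighbours: O8, the chlorine atom, Si5 and the former H5. Si5 keeps the ring and its two other hydrogens. H5 is the one atom that changes its partner: on the left it is bonded to Si5, on the right to C9. Reading the two sides against each other, C9-Si5 forms, C9-H5 forms and Si5-H5 breaks. The methoxy group and the chlorine atom stay on C9, and the bromine atom stays on the ring. What the drawing leaves open is the energy of the step and the state of these bonds along the path.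

Two conventions hold for the rest of this answer. By bond order is meant the Wiberg bond order in the IAO basis, by charge the IAO charge. Here the level is B3LYP-D3(BJ)/def2-SVP in the gas phase, energies are told in electronic energy and a barrier is measured from the complex of the two partners, save where something else is named.

Along the path the bonds change in one stage. The atoms to watch are C9, Si5 and H5. What lengths and bond orders do C9-Si5, C9-H5 and Si5-H5 have on the climb? Once 50% of the stretch of the path in which the bonds change lies behind, the electronic energy at B3LYP-D3(BJ)/def2-SVP in the gas phase has come to 13.4 kcal/mol above the complex of the two partners; C9-Si5 measures 2.88 Å (bond order 0.38), C9-H5 measures 1.30 Å (0.54), Si5-H5 measures 1.78 Å (0.40).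

Where does the transition state lie? The transition state is reached at 55% of the stretch of the path in which the bonds change. How high is it? The climb to it comes out as a 14.0 kcal/mol barrier at B3LYP-D3(BJ)/def2-SVP in the gas phase, in electronic energy, above the complex of the two partners. Beside it stands a 23.5 kcal/mol barrier at ωB97M-V/def2-TZVP//B3LYP-D3(BJ)/def2-SVP in the gas phase, in electronic energy, above the complex of the two partners. How far have C9-Si5, C9-H5 and Si5-H5 changed at the transition state? The three forming and breaking bonds have made 65% of their change in bond order at the transition state, on average: by that measure (under 40% early, over 60% late) it is late; where it lies on the way, in per cent of the stretch, is another measure.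

Where does H5 stand on the descent? Once 97% of the stretch of the path in which the bonds change lies behind, the electronic energy at B3LYP-D3(BJ)/def2-SVP in the gas phase has come to 14.3 kcal/mol below the complex of the two partners; C9-Si5 measures 2.67 Å (bond order 0.72), C9-H5 measures 1.09 Å (0.93), Si5-H5 measures 2.85 Å (0.00). The path goes on beyond the point at 97% of that stretch: the energy there is still 43.2 kcal/mol above the minimum at the product end of the path. The step as a whole carries a reaction energy of -57.5 kcal/mol at B3LYP-D3(BJ)/def2-SVP in the gas phase, in electronic energy, between the minima at the two ends of the path.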